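How far along its path does the saddle point of this step lie, and where does that stand among the steps of its class?

On the alkyne `C[C:9]#[C:5]Cc1ccccc1`, a methyl group sits on C9 and a benzyl group sits on C5. The carbon next to C5 is a methylene that carries a phenyl ring, and the carbon next to C9 is the methyl carbon. The other partner, `[CH:7]#[N+:2][CH2-:1]`, has hydrogen alone on its two reacting carbons: one hydrogen on C7 and two on C1. Its chain runs from C7 through N2 to C1, with a triple bond drawn between C7 and N2 and a single bond drawn between N2 and C1. N2 bears the formal positive charge and C1 the formal negative charge. The reaction as drawn is `[CH:7]#[N+:2][CH2-:1].C[C:9]#[C:5]Cc1ccccc1>>C[C:9]1=[C:5](Cc2ccccc2)[CH2:1][N:2]=[CH:7]1`. As drawn, from left to right, this step is a 1,3-dipolar cycloaddition of a nitrile ylide to an alkyne.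

Which atoms meet? C7 meets C9, and C1 meets C5. Two bonds form, C7-C9 and C1-C5, and no bond breaks as drawn. The alkyne carbon with the methyl group becomes bonded to the carbon with one hydrogen. The alkyne carbon with the benzyl group becomes bonded to the carbon with two hydrogens. C9-C5 is drawn triple in the alkyne and double in the product. The triple bond of the other partner is likewise drawn double in the product, where it joins the same two atoms as before. N2-C1 is drawn single on both sides, and the formal charges on its two atoms are gone from the drawn product.

The product is a five-membered ring with one nitrogen atom and two double bonds. Going round it, one passes C1, N2, C7, C9 and C5, and then returns to C1. C1 is now a methylene between N2 and C5, and C7 keeps its one hydrogen and stands between N2 and C9. The methyl group stays on C9 and the benzyl group stays on C5, as in the alkyne.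

How far a bond has come means the share that it has made of its change in Wiberg bond order between the path's two ends; energies are electronic, at B3LYP-D3(BJ)/def2-SVP, in the gas phase, counted from the complex of the two partners. 16.2 kcal/mol up to the saddle point, -83.4 kcal/mol from end to end of the path. The saddle point in numbers: C7-C9 2.46 Å (bond order 0.21) and C1-C5 2.45 Å (bond order 0.21). There the two forming bonds have come 20% of their way on the mean; in its class, 207 steps computed alike, the median is 19% and eight of ten lie between 16% and 20%: this step lies at the upper edge of that span, within a point of its end. Cut in two at their median reaction energy, -86.8 kcal/mol, these steps stand so: the more downhill half has its saddle points at a median of 18%, the other half at 19%: within a point of each other: in this class the two halves do not part; this step is of the less downhill half. Beside two other classes computed alike, from the most downhill on, each with its median reaction energy and the median of how far the bonds have come at its saddle points: this step's own class, 207 steps: -86.8 kcal/mol, 19%; 2,211 steps of the kind a Claisen-type [3,3]-sigmatropic rearrangement of an allyl vinyl or allyl aryl ether, sulfide or amine: -16.3 kcal/mol, 44%; 81 steps of the kind a 1,5-electrocyclisation of a vinyldiazo compound to a 3H-pyrazole: -4.2 kcal/mol, 41%. Within 3 points of the median of this step's class: there lie eight of ten or more of its steps, and so much a next step of the class has to allow for. At the more reliable ωB97M-V/def2-TZVP the median reaction energy for the 1,5-electrocyclisation of a vinyldiazo compound to a 3H-pyrazole would be about -11 kcal/mol in place of -4.2 kcal/mol.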